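`N/[C:6](=[N:9]\C(=O)O)[CH:4]=O`

Let us start with the three atoms where everything happens: C6, N9 and C4, which at the saddle point close a ring of three reacting atoms. We draw the reactant, `N/[C:6](=[N:9]\C(=O)O)[CH:4]=O`. C6 carries an amino group, it holds the formyl carbon C4, and it is doubly bonded to N9, which in turn bears the carboxylic acid group. Now the product, `[NH2+]=[C-:6][N:9](C(=O)O)[CH:4]=O`. The formyl group sits on N9, and C6 is left with two neighbours and a formal negative charge, next to a nitrogen drawn with a formal positive charge.

So we read off the changes. C6-C4 breaks. C4-N9 forms. C6-N9 drops to a single bond, and the bond from C6 to the amino nitrogen rises to a double bond. The formyl group walks from carbon to the adjacent nitrogen, a shift between neighbours, and that is all the skeleton does.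

The saddle point and the minima on both sides of it are optimised at B3LYP-D3(BJ)/def2-SVP; the two further levels are single points on those geometries. Here are our questions. How high is the climb for such a shift? And by how much does the number differ when we hand the same geometries to another level?

We need a convention on the board: unless something else is named, an energy here is an electronic energy at B3LYP-D3(BJ)/def2-SVP in the gas phase, and a barrier is counted from the minimum at the reactant end of the path.

We take the shifts ahead of the absolute values. For the step away from the geometry's own level, in electronic energy in the gas phase, the change from B3LYP-D3(BJ)/def2-SVP to M06-2X/def2-TZVP//B3LYP-D3(BJ)/def2-SVP moves the barrier, counted from the minimum at the reactant end of the path, by 0.4 kcal/mol, which counts as about the same. Then the other single-point level: in electronic energy in the gas phase, the change from B3LYP-D3(BJ)/def2-SVP to ωB97M-V/def2-TZVP//B3LYP-D3(BJ)/def2-SVP moves the barrier, counted from the minimum at the reactant end of the path, by 0.2 kcal/mol, which counts as about the same.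

Now the barriers themselves, in the same order of levels, written underneath each other on the board. Here on the geometries optimised at B3LYP-D3(BJ)/def2-SVP, the saddle point's and those of the minima on both sides, the barrier in electronic energy above the minimum at the reactant end of the path in the gas phase comes to 50.7 kcal/mol at B3LYP-D3(BJ)/def2-SVP, 50.2 kcal/mol at M06-2X/def2-TZVP and 50.9 kcal/mol at ωB97M-V/def2-TZVP.

What remains is the other end of the path, the minimum with the formyl group on N9. How does it lie against the reactant minimum? At the geometry's own level we find a 26.5 kcal/mol reaction energy in electronic energy between the minima at the two ends of the path at B3LYP-D3(BJ)/def2-SVP in the gas phase. The next level yields a 25.3 kcal/mol reaction energy in electronic energy between the minima at the two ends of the path at M06-2X/def2-TZVP//B3LYP-D3(BJ)/def2-SVP in the gas phase. And the third entry on the board is a 24.8 kcal/mol reaction energy in electronic energy between the minima at the two ends of the path at ωB97M-V/def2-TZVP//B3LYP-D3(BJ)/def2-SVP in the gas phase.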